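Which bonds change between these two molecules, and what barrier does the step have? In `CC(=O)[N-:1][N+:7](C)=[CH2:6].C[CH:9]=[CH2:4]>>CC(=O)[N:1]1[N:7](C)[CH2:6][C@@H:9](C)[CH2:4]1`, an acetyl group sits on N1, which carries the formal negative charge, and a methyl group sits on N7, which carries the formal positive charge and is joined by a double bond to the methylene end C6. As drawn, from left to right, this step is a 1,3-dipolar cycloaddition of an azomethine imine to an alkene. The dipole is `[CH2:6]=[N+:7](C)[N-:1]C(C)=O`, with N7 as its middle atom between N1 and C6. The alkene is propene, `[CH2:4]=[CH:9]C`: a methyl group and one hydrogen sit on C9, and C4 is its methylene end. Two bonds form, C6-C9 and N1-C4. C6-N7 drops to a single bond, and C9-C4 drops to a single bond. The product `CC(=O)[N:1]1[CH2:4][C@H:9](C)[CH2:6][N:7]1C` has a new five-membered ring of N1, N7, C6, C9 and C4, and it carries no formal charges. N1 now bears the acetyl group and C4, N7 bears its methyl group and C6, and C9 is a stereocentre bearing its methyl group, one hydrogen, C6 and C4. Both barriers count from the separated molecules, at B3LYP-D3(BJ)/def2-SVP in the gas phase, with geometries and harmonic frequencies of that level; in this class two molecules meet at the saddle point. A barrier with zero-point energy is the electronic barrier plus the change in the energy that vibrations retain at absolute zero. This step's barrier goes from 8.2 kcal/mol in electronic energy to 9.8 kcal/mol with zero-point energy: by +1.6 kcal/mol. 101 steps counted for the class: a median correction of +1.5 kcal/mol, four in five between +1.2 kcal/mol and +1.7 kcal/mol; this step's correction lies inside that range. The rule to carry over: electronic barrier plus 1.5 kcal/mol gives the barrier with zero-point energy, within 0.3 kcal/mol for at least four in five counted steps. Applied here the rule yields 9.7 kcal/mol, the calculation 9.8 kcal/mol; that leaves 0.1 kcal/mol, which is inside the margin.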